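A: On seeing `N[CH:5](O)[NH:2][NH:7][CH3:1]>>[H]/[N:7]=[NH+:2]\[C-:5](N)O.[CH4:1]`, the forecaster thought of one concerted fragmentation. H5 would leave C5 for C1, and methane would depart as the C1-N7 bond was severed.

B: Start from the drawing. What sits on C5?

A: C5 carries an amino group, a hydroxyl group, H5 and N2. N2 is joined to N7, and N7 carries the methyl carbon C1. One bond forms, C1-H5, and two break, C5-H5 and C1-N7.

B: What kind of motion did that suggest to the forecaster?

A: The forecaster pictured a cyclic hydrogen transfer running through H5, C5, N2, N7 and C1, with C5 as the hydride donor and C1 as the acceptor.

B: What would make such a transfer costly?

A: The forecaster reasoned that a methyl carbon should be a poor hydride acceptor and that the C1-N7 bond should be strong to break. It expected the hydrogen to travel along a bent line as well.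

B: Would the groups on C5 offer any help?

A: The forecaster thought the amino and hydroxyl groups should ease the departure from C5. It judged that the step should stay strongly uphill all the same, with a charge-separated fragment lying next to methane.

B: What would that imply for the transition state?

A: The forecaster reasoned that a strongly uphill step should have a late transition state. It expected the C1-N7 bond to be largely broken by then and the C5-H5 bond to be noticeably stretched. The forecaster guessed a figure for the barrier and for each of those two lengths.

B: Then to the calculation. How high is the climb?

A: The level is ωB97M-V/def2-TZVP//B3LYP-D3(BJ)/def2-SVP in the gas phase and the energies are given in electronic energy, unless something else is named; a barrier is counted from the minimum at the reactant end of the path. For the step as a whole, the calculation yields a reaction energy in electronic energy between the minima at the two ends of the path at ωB97M-V/def2-TZVP//B3LYP-D3(BJ)/def2-SVP in the gas phase that comes to 28.1 kcal/mol. For the climb itself it has a barrier of 75.4 kcal/mol in electronic energy above the minimum at the reactant end of the path at ωB97M-V/def2-TZVP//B3LYP-D3(BJ)/def2-SVP in the gas phase. The blind forecast of 68.0 kcal/mol for the barrier in electronic energy above the minimum at the reactant end of the path at ωB97M-V/def2-TZVP//B3LYP-D3(BJ)/def2-SVP in the gas phase lies 7.4 kcal/mol under the calculated value.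

B: Now the geometry. What happens to the bond that loses the hydrogen?

A: The optimised structures have C5-H5 at 1.11 Å at the reactant end of the path and then C5-H5 at 1.28 Å at the transition state. The forecast of 1.40 Å for C5-H5 is 0.12 Å longer than the calculated value.

B: And the bond to the methyl carbon?

A: Here the computed path has C1-N7 at 1.45 Å at the reactant end of the path and then C1-N7 at 2.44 Å at the transition state. The forecast of 2.05 Å for C1-N7 is 0.39 Å shorter than the calculated value.

B: Where is the hydrogen relative to its two carbons?

A: C5-H5 at the transition state, 1.28 Å, is shorter than C1-H5, 1.53 Å. Methane carries C1-H5 at 1.10 Å at the product end of the path.

B: Is there a measure to set beside the distances?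

A: Charges are IAO charges and bond orders are Wiberg bond orders in the IAO basis, at B3LYP-D3(BJ)/def2-SVP. The computed saddle region has a bond order of 0.38 for C1-H5 at the transition state and a bond order of 1.04 for C5-N2. The bond order of C5-H5 at the transition state, 0.56, is larger than that of C1-N7, 0.41.

B: What do the charges on the carbon that receives the hydrogen and on the hydrogen itself look like?

A: The calculation has C1 with a charge of -0.28 e at the reactant end of the path and C1 with a charge of -0.55 e at the transition state. Beside those stand H5 with a charge of 0.08 e at the reactant end of the path and H5 with a charge of 0.12 e at the transition state.

B: How far has each bond come at the top of the climb?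

A: C1-H5 has made 39% of its change in bond order, and C5-H5 has made 38% of its change in bond order. C1-N7 has made 60% of its change in bond order. At the transition state, C1-N7 is further along than C5-H5.

B: And over all three bonds?

A: The three forming and breaking bonds have made 46% of their change in bond order on average at the transition state, and the structure has a synchronicity of 0.84 at the transition state. The blind forecast that the transition state would be late does not hold: the transition state is central.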